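`O=C[c:1]1ccc[c:2]([O:7][CH2:4][CH:8]=[CH2:3])[cH:6]1`

Let us write up the bonds that have to be made and broken. C6-C3 forms, and O7-C4 breaks. Alongside them, as drawn, C2-O7 rises to a double bond, C4-C8 rises to a double bond, and C8-C3 drops to a single bond. The whole step on the board is `O=C[c:1]1ccc[c:2]([O:7][CH2:4][CH:8]=[CH2:3])[cH:6]1>>O=C[C:1]1=CC=C[C:2](=[O:7])[C@H:6]1[CH2:3][CH:8]=[CH2:4]`.

We start from the allyl aryl ether `[CH2:3]=[CH:8][CH2:4][O:7][c:2]1ccc[c:1](C=O)[cH:6]1`, whose formyl group hangs on C1, next to C6. We end at `[CH2:4]=[CH:8][CH2:3][C@@H:6]1[C:2](=[O:7])C=CC=[C:1]1C=O`, where C6 carries both a hydrogen and the allyl chain. At the saddle point six of the labelled atoms, C2, O7, C4, C8, C3 and C6, form a ring, and its shape is a boat. C1 lies outside that ring.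

How high is the climb, and what do we mean when we say "the barrier"? One saddle point can be quoted in several ways, and we need a convention. In what follows, energies are given in electronic energy at ωB97M-V/def2-TZVP//B3LYP-D3(BJ)/def2-SVP in the gas phase, unless something else is named, and a barrier is counted from the reactant at its lowest located minimum. With that fixed, the calculation gives a barrier of 43.5 kcal/mol in electronic energy above the reactant at its lowest located minimum at ωB97M-V/def2-TZVP//B3LYP-D3(BJ)/def2-SVP in the gas phase.

Now we walk through the kinds of energy. What does zero-point energy do? We get a barrier of 41.8 kcal/mol in electronic energy with zero-point energy above the reactant at its lowest located minimum at ωB97M-V/def2-TZVP//B3LYP-D3(BJ)/def2-SVP in the gas phase. With the thermal terms we write a barrier of 41.5 kcal/mol in enthalpy above the reactant at its lowest located minimum at ωB97M-V/def2-TZVP//B3LYP-D3(BJ)/def2-SVP in the gas phase. The next line on the board is a barrier of 42.6 kcal/mol in free energy (harmonic, 1 atm) above the reactant at its lowest located minimum at ωB97M-V/def2-TZVP//B3LYP-D3(BJ)/def2-SVP in the gas phase. How are the low modes handled? With the other treatment we have a barrier of 42.3 kcal/mol in free energy (low modes after Grimme, 1 atm) above the reactant at its lowest located minimum at ωB97M-V/def2-TZVP//B3LYP-D3(BJ)/def2-SVP in the gas phase. Then the standard state. For a free energy of dissolved species the standard state is a fixed reference concentration of one mole per litre for every solute, in place of a reference pressure of a gas. For this step the computed value is a barrier of 42.6 kcal/mol in free energy (harmonic, 1 M) above the reactant at its lowest located minimum at ωB97M-V/def2-TZVP//B3LYP-D3(BJ)/def2-SVP in the gas phase.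

Next we keep the geometries and change the level. Side by side, with the saddle point and the minima on both sides kept as optimised at B3LYP-D3(BJ)/def2-SVP, the barrier in electronic energy above the reactant at its lowest located minimum in the gas phase comes to 36.6 kcal/mol at B3LYP-D3(BJ)/def2-SVP, 35.1 kcal/mol at B3LYP-D3(BJ)/6-31G(d), 38.5 kcal/mol at PBE0-D3(BJ)/def2-TZVP, 45.0 kcal/mol at ωB97X-D/def2-SVP and 43.5 kcal/mol at ωB97M-V/def2-TZVP. Against the geometry's own level we note three shifts. In electronic energy in the gas phase, the change from B3LYP-D3(BJ)/def2-SVP to B3LYP-D3(BJ)/6-31G(d)//B3LYP-D3(BJ)/def2-SVP lowers the barrier, counted from the reactant at its lowest located minimum, by 1.5 kcal/mol. In electronic energy in the gas phase, the change from B3LYP-D3(BJ)/def2-SVP to PBE0-D3(BJ)/def2-TZVP//B3LYP-D3(BJ)/def2-SVP raises the barrier, counted from the reactant at its lowest located minimum, by 2.0 kcal/mol. In electronic energy in the gas phase, the change from B3LYP-D3(BJ)/def2-SVP to ωB97X-D/def2-SVP//B3LYP-D3(BJ)/def2-SVP raises the barrier, counted from the reactant at its lowest located minimum, by 8.4 kcal/mol.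

What does a surrounding medium do to the same saddle point? We take the two models of toluene, then the two of acetonitrile. Going from the gas phase to a conductor-like polarizable continuum model of toluene at B3LYP-D3(BJ)/def2-SVP, in electronic energy, moves the barrier, counted from the reactant at its lowest located minimum, by 0.9 kcal/mol, which counts as about the same. Going from the gas phase to the SMD (solvation model based on density) continuum model of toluene at B3LYP-D3(BJ)/def2-SVP, in electronic energy, moves the barrier, counted from the reactant at its lowest located minimum, by 0.6 kcal/mol, which counts as about the same. Going from the gas phase to a conductor-like polarizable continuum model of acetonitrile at B3LYP-D3(BJ)/def2-SVP, in electronic energy, lowers the barrier, counted from the reactant at its lowest located minimum, by 1.7 kcal/mol. Going from the gas phase to the SMD (solvation model based on density) continuum model of acetonitrile at B3LYP-D3(BJ)/def2-SVP, in electronic energy, lowers the barrier, counted from the reactant at its lowest located minimum, by 1.2 kcal/mol.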